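On seeing `C[C@@H:1]([OH:2])[C@:6](C)(N)[CH:7]=O` set beside `C/[CH:1]=[C:6](/C)N` and `O=[CH:7][OH:2]`, the forecaster thought of a four-centre exchange. The drawn structures allow the bookkeeping to be read off directly. In the reactant, C6 carries a methyl group, the amino group and the formyl carbon C7, and it is bonded to C1, which carries a methyl group and the hydroxyl oxygen O2. In the products, O2 is bonded to C7 in the acid, while C6 and C1 are joined by a double bond in the amine. Between the two pictures C7-O2 forms, C6-C7 breaks, C1-O2 breaks, and C6-C1 rises to a double bond. The reacting atoms C1, O2, C7 and C6 make up a ring of four atoms at the transition state.

The forecaster reasoned that a four-centre step in a neutral closed-shell molecule would be poorly matched in orbital terms, so that the barrier should be high. The forecaster thought that two features could bring it down. It reasoned that the amino group on C6 might donate into the developing double bond and support cationic character at the carbon that gives up the formyl group. It reasoned also that the formyl carbon should be electrophilic enough to welcome the oxygen. Against this, the forecaster judged the hydroxyl group to be a poor leaving group from a secondary carbon, so that the carbon-oxygen cleavage was expected to be costly. For the geometry, the forecaster expected C1-O2 to be strongly stretched, because in its view the oxygen would have to swing over toward C7 while C1 would take on cationic character. The forecaster expected C6-C7 to be clearly elongated but less broken, because it pictured the formyl group as partly bridging. With both breaking bonds extended, the forecaster concluded that the transition state should be central.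

The saddle point and the energies are the RGD1 data set's: electronic energies at B3LYP-D3/TZVP in the gas phase, each side as the set optimised it, each molecule on its own. The set assigned the saddle point to this reaction with a trained classifier and reports no path followed from it at a DFT level. Bond orders (Wiberg, IAO basis) and IAO charges are ours, at B3LYP-D3(BJ)/def2-SVP on the set's geometries.

The geometry of the four-membered ring comes before the energies. For the carbon-carbon bond that breaks, the optimised saddle point has a C6-C7 distance of 1.79 Å at the transition state; the forecast of 1.95 Å for C6-C7 is 0.16 Å longer than the calculated value. The carbon-oxygen bond that breaks appears there with a C1-O2 distance of 2.02 Å, and on this length the forecast of 2.15 Å for C1-O2 is 0.13 Å longer than the calculated value and counts as a hit. The forming bond completes the ring, with a C7-O2 distance of 1.58 Å.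

Bond orders give a second reading of the same picture. The bond order of C6-C7 at the transition state, 0.59, is larger than that of C1-O2, 0.32. Expressed as shares of each bond's change, C6-C7 has made 38% of its change in bond order at the transition state, and C1-O2 has made 67% of its change in bond order. For the new bond, C7-O2 has made 60% of its change in bond order. Across these bonds, the three forming and breaking bonds have made 55% of their change in bond order on average, and the analysis assigns a synchronicity of 0.85 at the transition state. As to where the saddle point stands between the two sides, the blind forecast that the transition state would be central holds: the saddle point is central.

The energies remain. Between the reactant and the two products the calculation finds a reaction energy that comes to 4.6 kcal/mol. The way back from the enamine and the acid meets a 49.7 kcal/mol reverse barrier above the separate products. In the forward direction the saddle point corresponds to a 54.3 kcal/mol barrier above the reactant; the blind forecast of 68.0 kcal/mol for the barrier lies 13.7 kcal/mol over the calculated value.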